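The bonds to be made and broken come first, so look at the drawing: `CCCCC[S@@H+:4][SiH2-:6]>>CCCCC[S:4][SiH3:6]`. S4-H4 breaks and Si6-H4 forms. What do you read on the left? S4 holds the pentyl chain, H4 and Si6, and it bears a formal plus charge. Si6 holds S4 and two hydrogens of its own, and it bears a formal minus charge. On the right both charges are gone: S4 holds the chain and Si6, and Si6 holds three hydrogens, with the former H4 among them. So H4 has to travel from one neighbouring atom to the other, and the chain stays where it is on S4.

The step drawn here, read from left to right, is a shift of a hydrogen from sulfur to silicon in the Lewis adduct of a silylene with a single thiol molecule, the second half of the insertion into the S-H bond, computed in the gas phase.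

Now your questions. How high is the barrier for that passage of H4? What exactly do we mean by "the barrier", given that one saddle point can be quoted as several different numbers, all of them correct? And how far does the number move when the geometries stay and the method for the energy changes? You need a convention before any figure, so let us fix one now.

The setting, unless another is named: electronic energy, ωB97M-V/def2-TZVP//B3LYP-D3(BJ)/def2-SVP, the gas phase, with a barrier measured from the reactant at its lowest located minimum.

For the passage of H4 from S4 to Si6, the calculation finds a barrier that comes to 19.9 kcal/mol above the reactant at its lowest located minimum, in electronic energy at ωB97M-V/def2-TZVP//B3LYP-D3(BJ)/def2-SVP in the gas phase.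

Is that the barrier? It is one correct answer, tied to one setting. So keep every structure as it is and change the method alone. What do you get?

The barrier in electronic energy above the reactant at its lowest located minimum in the gas phase, always with the saddle point and the minima on both sides as optimised at B3LYP-D3(BJ)/def2-SVP, comes to 16.4 kcal/mol at B3LYP-D3(BJ)/def2-SVP, 19.8 kcal/mol at M06-2X/6-31G(d), 15.8 kcal/mol at PBE0-D3(BJ)/def2-SVP, 18.7 kcal/mol at ωB97X-D/def2-TZVP and 19.9 kcal/mol at ωB97M-V/def2-TZVP.

Now read them one at a time against the level that produced the geometries. Start with the first comparison.

Going from B3LYP-D3(BJ)/def2-SVP to M06-2X/6-31G(d)//B3LYP-D3(BJ)/def2-SVP, in electronic energy in the gas phase, raises the barrier, counted from the reactant at its lowest located minimum, by 3.4 kcal/mol.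

The next comparison keeps the same reference.

Going from B3LYP-D3(BJ)/def2-SVP to PBE0-D3(BJ)/def2-SVP//B3LYP-D3(BJ)/def2-SVP, in electronic energy in the gas phase, moves the barrier, counted from the reactant at its lowest located minimum, by 0.6 kcal/mol: the two values count as about the same.

And the last one?

Going from B3LYP-D3(BJ)/def2-SVP to ωB97X-D/def2-TZVP//B3LYP-D3(BJ)/def2-SVP, in electronic energy in the gas phase, raises the barrier, counted from the reactant at its lowest located minimum, by 2.3 kcal/mol.

Where does the step lead, then? It ends in `CCCCCS[SiH3]`, the product on the right of the drawing. The step has a reaction energy of -43.6 kcal/mol between the minima at the two ends of the path, in electronic energy at B3LYP-D3(BJ)/def2-SVP in the gas phase. It also has a reaction energy of -44.7 kcal/mol between the minima at the two ends of the path, in electronic energy at ωB97M-V/def2-TZVP//B3LYP-D3(BJ)/def2-SVP in the gas phase.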